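Student: I have an azide attached to an imine carbon. What does it do in this step, and how high is its barrier?

Tutor: Start with what is drawn: `C/[C:9]([N:6]=[N+:4]=[N-:2])=[N:5]\c1ccc(C#N)cc1>>C[c:9]1[n:6][n:4][n:2][n:5]1-c1ccc(C#N)cc1`. On the left, C9 is the imine carbon. It carries a methyl group, a double bond to N5, and the azide chain, which is attached through N6. N5 is the imine nitrogen, and beside the double bond it carries a phenyl ring with a cyano group at the para position. The azide chain runs N6, N4, N2, drawn with two double bonds, a formal plus on N4 and a formal minus on the end atom N2. Now walk along the molecule from the imine nitrogen: N5, C9, N6, N4, N2. That is a chain of five atoms with a nitrogen at each end, so joining the ends closes a ring. The right side of the arrow shows that ring. The product, `C[c:9]1[n:6][n:4][n:2][n:5]1-c1ccc(C#N)cc1`, is a tetrazole, a five-membered ring of four nitrogens and one carbon. The methyl group is still on C9 and the cyanophenyl group is still on N5. Nothing enters and nothing leaves: both sides hold the same atoms, and the reaction is one molecule closing on itself. The new bond is N5-N2, which forms between the two ends of the chain. N5 now has three single bonds, to C9, to N2 and to the phenyl ring, so N5-C9 drops to a single bond. C9-N6 rises to a double bond, and N6-N4 drops to a single bond. No bond is drawn as broken. The formal charges on N4 and N2 are gone in the product as drawn. The methyl group, the phenyl ring and the cyano group keep all their bonds. What remains is the height of the barrier.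

Each number in a solvent rests on single points at the gas-phase geometries, in electronic energy at B3LYP-D3(BJ)/def2-SVP, and is set against the gas phase; the barrier is counted from the minimum at the reactant end of the path; up to 0.5 kcal/mol counts as about the same. For this ring closure the calculation gives a barrier of 15.0 kcal/mol in the gas phase. Acetonitrile lowers the barrier by 0.5 kcal/mol in the conductor-like model and lowers it by 1.3 kcal/mol in SMD: the first counts as about the same as in the gas phase. Toluene lowers the barrier by 0.3 kcal/mol in the conductor-like model and lowers it by 1.0 kcal/mol in SMD: the first counts as about the same as in the gas phase. In the conductor-like model the barrier comes out about the same in acetonitrile and in toluene: 0.2 kcal/mol apart. The charges are IAO charges. The labelled atoms are the imine carbon C9, the azide nitrogens N6, N4 and N2, and the imine nitrogen N5, and at them N5-N2 forms while C9-N6, N5-C9 and N4-N2 change in computed bond order, though N4-N2 is double in both the drawn azide and the tetrazole's Kekulé form. Signs aside, the labelled atoms bear 0.25 e less charge at the transition state than at the reactant end of the path. Take 100 steps computed alike whose labelled atoms bear over 0.10 e less charge, signs aside, at the transition state: acetonitrile in the conductor-like model lowers the barrier in 31 of them, leaves it about the same in 36 and raises it in 33; this step is among the 36 with about the same barrier; in SMD acetonitrile lowers this step's barrier.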